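Which bonds have to be made and broken, label by label, in `[CH3:4][OH:5].C/[N:1]=[CH:9]/c1ccoc1>>[CH2:4]=[O:5].C[NH:1][CH2:9]c1ccoc1`? As drawn, from left to right, this step is an uncatalysed transfer of two hydrogens from an alcohol to an imine.

Start with the alcohol, `[CH3:4][OH:5]`, which is methanol: C4 carries three hydrogens, H4 among them, and is joined to O5, and O5 carries H5. Then take the imine, `C/[N:1]=[CH:9]/c1ccoc1`. Here N1 is joined to a methyl group and by a double bond to C9, and C9 carries one hydrogen and a furan ring, a five-membered ring with one oxygen, attached through a ring carbon that has no bond to the ring oxygen.

Which atoms take part? The labels mark C4 and O5, which carry H4 and H5, on the alcohol side, N1 and C9 on the imine side. The methyl group on N1 and the furan ring carry no labels, and every bond of the ring stays as drawn.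

What has to happen at the alcohol? H4-C4 breaks, and O5-H5 breaks. And at the imine? H4-C9 forms, and H5-N1 forms. You can see that each hydrogen has its own destination: H4 passes from carbon to carbon, H5 from oxygen to nitrogen. Two bonds change their order: C4-O5 rises to a double bond, and C9-N1 drops to a single bond.

What comes out? On one side stands formaldehyde, `[CH2:4]=[O:5]`, with C4 bearing two hydrogens and a double bond to O5. On the other stands the secondary amine `C[NH:1][CH2:9]c1ccoc1`, whose N1 now bears the former H5 beside its methyl group and C9, and whose C9 now bears the former H4 beside its original hydrogen and the furan ring.

Both barriers count from the separated molecules, at B3LYP-D3(BJ)/def2-SVP in the gas phase, with geometries and harmonic frequencies of that level; in this class two molecules meet at the saddle point. Zero-point energy is what a molecule's vibrations keep at absolute zero; a barrier takes in its change from starting point to saddle point. The barrier goes from 21.6 kcal/mol in electronic energy to 20.3 kcal/mol with zero-point energy: by -1.3 kcal/mol. In the 76 reactions counted for this class the median correction is -1.3 kcal/mol, four in five from -2.0 kcal/mol to -0.7 kcal/mol. For a further reaction of the class: its electronic barrier less 1.3 kcal/mol, margin 0.7 kcal/mol: enough in at least four of five counted reactions. 21.6 kcal/mol less 1.3 kcal/mol leaves 20.3 kcal/mol; computed: 20.3 kcal/mol; the gap, 0.0 kcal/mol, lies inside the margin. This step's electronic barrier is better taken from ωB97M-V/def2-TZVP, which on the same geometries gives 31.7 kcal/mol.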